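`CC(C)C[C:4]1=[CH:1][CH:5]=[CH:3][C@@H:7]1[SiH3:8]>>CC(C)C[C@@:4]1([SiH3:8])[CH:1]=[CH:5][CH:3]=[CH:7]1`

`CO[C:4]1=[CH:1][CH:5]=[CH:3][C@@H:7]1[SiH3:8]>>CO[C@@:4]1([SiH3:8])[CH:1]=[CH:5][CH:3]=[CH:7]1`

Each of the two reactions drawn here, read from left to right, is a [1,5]-sigmatropic shift of a silyl group around a cyclopentadiene ring.

One swap separates the two drawings: the isobutyl member has an isobutyl group on C4, and the methoxy member has a methoxy group there, bound through its oxygen. All the other atoms are identical, labels included. Each reactant is a cyclopentadiene. Its ring has five carbons: four sit in two double bonds and one is saturated. Going round by label, the ring runs C4, C1, C5, C3, C7 and closes back on C4. The saturated carbon is C7, which holds one hydrogen and the silyl group through Si8. In both members, Si8-C4 forms and Si8-C7 breaks. Around the ring, C7-C3 rises to a double bond, C1-C5 rises to a double bond, C4-C1 drops to a single bond and C5-C3 drops to a single bond. Note for later: the varied group sits directly on C4, an atom that gains a bond, and C7 is its ring neighbour. Each product is a cyclopentadiene too, now with C4 as the saturated ring carbon, holding both the silyl group and the varied group.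

Either member's barrier starts from the reactant at its lowest located minimum; at 1.0 kcal/mol or less a gap counts as too close to call; one set of geometries, from B3LYP-D3(BJ)/def2-SVP, serves both levels; all barriers here are electronic energies in the gas phase.

The isobutyl member's barrier stands at 15.3 kcal/mol and the methoxy member's at 20.9 kcal/mol at B3LYP-D3(BJ)/def2-SVP, a gap of 5.6 kcal/mol with the isobutyl member as the lower.

At ωB97M-V/def2-TZVP the calculation gives 13.6 kcal/mol for the isobutyl member and 19.3 kcal/mol for the methoxy member; between the two lies a gap of 5.7 kcal/mol, the isobutyl member being the lower.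

Between B3LYP-D3(BJ)/def2-SVP and ωB97M-V/def2-TZVP the two barriers move by -1.7 kcal/mol (the isobutyl member) and -1.6 kcal/mol (the methoxy member); the gap between the two, counted as the methoxy member's barrier less the isobutyl member's, changes from +5.6 kcal/mol to +5.7 kcal/mol, by 0.1 kcal/mol.

Across 132 counted pairs of 107 reactions in this class, a gap moves by 0.6 kcal/mol in the median where a barrier moves by 1.8 kcal/mol (sizes alone), and by 1.0 kcal/mol or less in eight pairs of ten; where the gap is called at B3LYP-D3(BJ)/def2-SVP, in 98 pairs, the order holds at ωB97M-V/def2-TZVP in 96, turns in none and is too close to call in 2; this pair is among those counted.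

With a further pair of the class in view, carry the gap over from B3LYP-D3(BJ)/def2-SVP to ωB97M-V/def2-TZVP unchanged and allow 1.0 kcal/mol, which covers eight cases of ten; the barriers themselves move at least twice as far: 1.8 kcal/mol in the median against 0.6 kcal/mol; none of these numbers says how accurate either level is.

This pair's own move of the gap, 0.1 kcal/mol, lies within the 1.0 kcal/mol that covers eight cases of ten; the pair's order holds: the isobutyl member has the lower barrier at B3LYP-D3(BJ)/def2-SVP and at ωB97M-V/def2-TZVP.

How often such an estimate holds was counted on some computed cases of the class; for further cases it may hold less often.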